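A: Take `C[C:6](=[CH2:2])[O:8][CH2:4]/[CH:3]=[CH:5]/C>>C[C:6]([CH2:2][C@@H:5](C)[CH:3]=[CH2:4])=[O:8]`. C2-C5 has to form and O8-C4 has to break.

B: What are the two ends of the new bond?

A: C2 is the methylene end of the vinyl ether part, doubly bonded to C6. C5 is the alkene carbon of the allyl part that carries a methyl group.

B: And the bond that goes?

A: O8 is the ether oxygen, joined to C6 on one side and to the methylene carbon C4 on the other. O8-C4 breaks. O8 then stays bonded to C6 alone.

B: What happens to the two double bonds of the reactant?

A: Each moves along by one position. C2-C6 drops to a single bond and C6-O8 rises to a double bond, so the vinyl ether part ends as a methyl ketone. C3-C5 drops to a single bond and C4-C3 rises to a double bond, so the allyl part ends as a terminal vinyl group on C5.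

B: Count the changes for me.

A: One bond forms, one breaks, and four change their order, all in the same step.

B: What is bonded to what in the product?

A: C6 is the carbonyl carbon, bonded to a methyl group and to the methylene carbon C2. C2 is bonded to C5, and C5 to C3, which is doubly bonded to the terminal methylene carbon C4. C5 bears a hydrogen, its methyl group, C2 and C3, so it is a stereocentre, drawn as one enantiomer.

B: What shape do the reacting atoms take between the two ends?

A: At the saddle point the reacting atoms C2, C6, O8, C4, C3 and C5 form a ring of six atoms, and that ring is a boat. No structure was relaxed in a solvent: each number there rests on single points at the gas-phase geometries and is set against the gas phase; energies are electronic, at B3LYP-D3(BJ)/def2-SVP, the barrier counted from the minimum at the reactant end of the path; 0.5 kcal/mol or less counts as about the same. The calculation finds a barrier of 29.5 kcal/mol in the gas phase.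

B: For acetonitrile, the conductor-like model lowers the barrier by 1.7 kcal/mol; SMD lowers it by 1.1 kcal/mol.

A: For toluene, the conductor-like model lowers the barrier by 0.9 kcal/mol; SMD lowers it by 0.6 kcal/mol.

B: In the conductor-like model the barrier comes out 0.8 kcal/mol lower in acetonitrile than in toluene.

A: The charges are IAO charges. The labelled atoms are, as drawn, C2, C3, C4, C5, C6 and O8, and at them C2-C5 forms, O8-C4 breaks, C6-O8 and C4-C3 rise to double bonds, and C2-C6 and C3-C5 drop to single bonds.

B: Signs aside, the labelled atoms bear 0.16 e more charge at the transition state than at the reactant end of the path. Of every 100 steps computed alike whose labelled atoms bear over 0.10 e more charge, signs aside, at the transition state, acetonitrile in the conductor-like model lowers the barrier in 64, leaves it about the same in 21 and raises it in 15: this step is one of the 64 with the lower barrier; in SMD acetonitrile lowers this step's barrier.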